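`C[B:6](C)[CH2:2][C:8](c1ccccc1F)=[O:7]`

Boron atom B6 in `C[B:6](C)[CH2:2][C:8](c1ccccc1F)=[O:7]>>C[B:6](C)[O:7][C:8](c1ccccc1F)=[CH2:2]` bears two methyl groups and the methylene carbon C2, so all three of its bonds go to carbon. The step drawn here, read from left to right, is a 1,3-shift of boron from carbon to oxygen in an alpha-boryl ketone. The neighbour of C2 on the other side is the carbonyl carbon C8, and C2 carries two hydrogens besides these two links. C8 has three partners: C2, the carbonyl oxygen O7 through a double bond, and a six-membered benzene ring. That ring bears a single fluorine, on the ring carbon next to the one bonded to C8, which places the fluorine ortho to the ketone group. O7 is bonded to C8 alone. The reacting atoms thus make an open chain of four, B6, C2, C8 and O7, with boron at one end and oxygen at the other, and the drawn reactant has no bond between these two ends. No atom carries a formal charge. In this step the B6-O7 bond forms and the B6-C2 bond breaks. C2-C8 rises to a double bond, and C8-O7 drops to a single bond. The two methyl groups stay on boron, the two hydrogens stay on C2, and the fluorinated ring stays on C8. What is new in the product `[CH2:2]=[C:8]([O:7][B:6](C)C)c1ccccc1F` is a boron-oxygen link and a terminal methylene: B6 now bears O7 and the two methyl groups, C2 is a methylene end doubly bonded to C8, and O7 bridges C8 and boron. B3LYP-D3(BJ)/def2-SVP, gas phase, for energies, geometries and harmonic frequencies alike; in this class one molecule passes through the saddle point, and both barriers count from the reactant at its lowest located minimum. Zero-point energy is what a molecule's vibrations keep at absolute zero; a barrier takes in its change from starting point to saddle point. In electronic energy 11.4 kcal/mol, with zero-point energy 11.3 kcal/mol: this reaction's correction comes to -0.1 kcal/mol. Over 59 counted reactions of the class: a median of -0.8 kcal/mol, -2.0 kcal/mol to -0.1 kcal/mol for four in five. What to try on a further reaction of the class: take off 0.8 kcal/mol, allow a margin of 1.2 kcal/mol; at least four cases in five stayed inside that. Here: 10.6 kcal/mol with the median correction, 11.3 kcal/mol by the calculation: 0.7 kcal/mol apart, inside the margin.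

How often such an estimate holds was counted on some computed cases of the class; for further cases it may hold less often.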